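Here is the reaction, `Fc1c(F)c(F)c([C:9]#[CH:6])c(F)c1F.C[BH:4]C>>C[B:4](C)[C:9](c1c(F)c(F)c(F)c(F)c1F)=[CH2:6]`: what has to happen at its atoms, and how far does the barrier of this step depend on the way it is calculated?

Let us start with the bonds. The bonds to make are C9-B4 and C6-H4, and the bond to break is B4-H4. As drawn, from left to right, this step is a hydroboration of an alkyne by a free monomeric borane, boron and hydrogen adding to one side over four centres.

Now take the two molecules one at a time. The alkyne is `Fc1c(F)c(F)c([C:9]#[CH:6])c(F)c1F`, and it is a terminal alkyne: C9 and C6 are joined by a triple bond, C6 carries one hydrogen of its own, and C9 carries a benzene ring. That ring has six carbons. Each of the five ring carbons other than the one joined to C9 bears a fluorine, and fluorine therefore stands on both ring positions flanking that carbon. The borane is `C[BH:4]C`, dimethylborane: B4 has three neighbours, namely two methyl groups and H4.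

Next, look at which atom meets which. Boron bonds to C9, the alkyne carbon that bears the ring, and H4 bonds to C6, the terminal carbon. The product is `C[B:4](C)[C:9](c1c(F)c(F)c(F)c(F)c1F)=[CH2:6]`, where C9-C6 is drawn as a double bond. C9 now bears the ring, B4 and C6. C6 is a methylene end holding its original hydrogen and the former H4. B4 holds its two methyl groups and C9 in place of H4.

Barriers from the separated molecules, in electronic energy, in the gas phase, on geometries optimised at B3LYP-D3(BJ)/def2-SVP. 4.9 kcal/mol at M06-2X/def2-TZVP, 4.3 kcal/mol at ωB97M-V/def2-TZVP: this step's barrier moves by -0.6 kcal/mol between the two. Over 126 steps of the class, computed alike, that change has a median of -0.7 kcal/mol; its middle eight tenths run from -1.6 kcal/mol to -0.2 kcal/mol: this step lies inside that span. The steps scatter around the class's median move, -0.7 kcal/mol, by more than its size, so mind the allowance first; the ωB97M-V/def2-TZVP barrier of a next step computed alike is estimated from its M06-2X/def2-TZVP barrier by adding the class's median, and 0.9 kcal/mol is the allowance: among the steps counted the allowance covered eight of ten or more. The bare distance between this step's two barriers is 0.6 kcal/mol; counting the median in, the sum is 4.2 kcal/mol, the distance 0.1 kcal/mol: within the allowance. This step belongs to the 126 steps counted.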